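Exam question: in `CCOC(=O)N1C[C:8](=[O+:5][O-:2])C1>>CCOC(=O)N1C[C:8]2(C1)[O:5][O:2]2`, with C8-O2 to form and C8-O5 to drop to a single bond, what changes at the labelled atoms, and how high is the barrier of the step? As drawn, from left to right, this step is a closure of a carbonyl oxide to a dioxirane. The reactant is built on a four-membered ring of one nitrogen and three carbons. The ring nitrogen carries an ethoxycarbonyl group, joined through its carbonyl carbon. C8 is the ring carbon that is not bonded to the nitrogen; it is bonded to two methylene carbons and bears no hydrogen. Outside the ring, C8 is doubly bonded to O5, which bears the formal positive charge. O5 is singly bonded to O2, which bears the formal negative charge and has no other neighbour. C8, O5 and O2 make an open chain with C8 and O2 at its ends. In the product, the new C8-O2 bond closes a three-membered ring of C8, O5 and O2, and the formal charges are gone. C8, shared by both rings, now bears four single bonds, and O5 and O2 bear two each. Both barriers count from the reactant at its lowest located minimum, at B3LYP-D3(BJ)/def2-SVP in the gas phase, with geometries and harmonic frequencies of that level; in this class one molecule passes through the saddle point. To the electronic barrier is added the change in zero-point energy, the energy that a molecule's vibrations keep even at absolute zero. With zero-point energy the barrier of this step reads 18.0 kcal/mol, in electronic energy 19.0 kcal/mol: they differ by the correction, -1.0 kcal/mol. The corrections of 32 counted steps of the class have a median of -0.9 kcal/mol; four fifths lie from -1.4 kcal/mol to -0.7 kcal/mol; the step told here lies inside that range. An estimate for a further step of the class: its electronic barrier with 0.9 kcal/mol taken off, give or take 0.5 kcal/mol; at least four counted steps in five bear that out. On this step the rule predicts 18.1 kcal/mol, the calculation finds 18.0 kcal/mol, 0.1 kcal/mol away, inside the margin.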